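`O=C1CC[N+:6](=[CH2:2])[N-:9]1.COC[C:8]#[CH:4]>>COC[C:8]1=[CH:4][CH2:2][N:6]2CCC(=O)[N:9]21`

`O=C1CC[N+:6](=[CH2:2])[N-:9]1.c1csc([C:8]#[CH:4])c1>>O=C1CC[N:6]2[CH2:2][CH:4]=[C:8](c3cccs3)[N:9]12`

The two reactions shown share their class: either one, taken from left to right as drawn, is a 1,3-dipolar cycloaddition of an azomethine imine to an alkyne.

The single change between the two structures is the group on C8: a methoxymethyl group in the methoxymethyl member, a 2-thienyl group in the 2-thienyl member. The left-hand side of each reaction holds two molecules. One of them, the azomethine imine, is the same in both members: a five-membered ring that carries a carbonyl group. Its N6 bears the positive formal charge and a double bond to the methylene carbon C2, and its N9 bears the negative formal charge. The other molecule is a terminal alkyne, with C8 and the hydrogen-bearing C4 at the two ends of its triple bond. The right-hand side of each reaction holds one neutral molecule with two fused five-membered rings. In both members, two bonds form: C2-C4 and N9-C8. The C2-N6 double bond drops to a single bond, and the C4-C8 triple bond drops to a double bond. The formal charges on N6 and N9 are gone. The changed group sits directly on an atom whose bonds change: on the left-hand side on the alkyne carbon C8, on the right-hand side on the ring carbon C8, now bonded to N9.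

Neither the level nor the medium changes: each number is a reaction energy at B3LYP-D3(BJ)/def2-SVP in the gas phase; lower means more negative or less positive, and a lower member is named only where the two differ by more than 1.0 kcal/mol; the four numbers rest on the structures optimised at B3LYP-D3(BJ)/def2-SVP, on which the harmonic frequencies are computed at the same level; one definition serves both members: right-hand side less left-hand side, taken between the separate, relaxed molecules of the two sides; free energy is meant at 298.15 K, with each molecule as an ideal gas at 1 atm; a product that is one molecule has less free motion than the two reactants had, and only the free energy counts that loss of entropy. In electronic energy the reaction energy of the methoxymethyl member is -63.4 kcal/mol and that of the 2-thienyl member -60.3 kcal/mol, so that the methoxymethyl member lies 3.1 kcal/mol lower. The methoxymethyl member's reaction energy in free energy amounts to -44.8 kcal/mol, the 2-thienyl member's to -42.2 kcal/mol; the methoxymethyl member's reaction energy is the lower of the two, by 2.6 kcal/mol. On paper, the 2-thienyl member's reaction forwards and the methoxymethyl member's backwards add up to an exchange, whose energy is the 2-thienyl member's reaction energy less the methoxymethyl member's. As the kind of energy changes, the methoxymethyl member's reaction energy shifts by +18.6 kcal/mol, the 2-thienyl member's by +18.1 kcal/mol; with its sign, the difference is +3.1 kcal/mol before and +2.6 kcal/mol after the change, 0.5 kcal/mol apart. Within the class (263 counted pairs from 257 reactions), one reaction energy shifts by 18.0 kcal/mol and a pair's difference by 0.5 kcal/mol (median sizes); in eight pairs out of ten the difference changes by 1.0 kcal/mol at most; a lower member is named in electronic energy in 197 pairs; in free energy that member stays lower in 194, gives way in none, and the call is too close in 3; this pair was itself counted for the class. If a pair is a new one of this class, estimate the difference in free energy by the one in electronic energy; eight times out of ten the two lie within 1.0 kcal/mol; the lower member stays the lower in 194 of 197 pairs that can be ranked; for a single reaction energy the median shift is 18.0 kcal/mol: at least twice a difference's 0.5 kcal/mol; the accuracy of the harmonic treatment is not what these counts test. In this pair the difference changes by 0.5 kcal/mol, within the rule's 1.0 kcal/mol; and the methoxymethyl member keeps the lower reaction energy from electronic energy to free energy.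

How often such an estimate holds was counted on some computed cases of the class; for further cases it may hold less often.

The electronic reaction energies are better taken from ωB97M-V/def2-TZVP, which on the same geometries gives -60.5 kcal/mol for the methoxymethyl member and -57.6 kcal/mol for the 2-thienyl member.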